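Which groups sit at the reacting atoms of `C[C:8]1(C)[N:7]=[N:5][C:4](CC#N)(CC#N)[S:9]1>>C[C:8](C)=[S+:9][C-:4](CC#N)CC#N.[N:7]#[N:5]`? C8 carries two methyl groups. C4 carries two cyanomethyl groups, each a methylene carbon that ends in a cyano group. The atoms next to these two carbons in the ring are N7 on C8, N5 on C4, and S9 on both.

The step drawn here, read from left to right, is a loss of dinitrogen from a 2,5-dihydro-1,3,4-thiadiazole to a reactive thiocarbonyl ylide, which goes on to a thiirane in the Barton-Kellogg olefination.

What is the molecule on the left? In `C[C:8]1(C)[N:7]=[N:5][C:4](CC#N)(CC#N)[S:9]1`, a five-membered ring runs through C8, N7, N5, C4 and S9. N7 and N5 are joined by a double bond, and all the other ring bonds are drawn single. The molecule is neutral, with no formal charge on any atom.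

What stands on the right? There are two separate molecules. One is `[N:7]#[N:5]`, dinitrogen, in which N7 and N5 are joined by a triple bond. The other is the open chain `C[C:8](C)=[S+:9][C-:4](CC#N)CC#N`, in which S9 bears a formal positive charge and C4 a formal negative charge.

Which bonds are gone, and which are new? C8-N7 breaks and N5-C4 breaks, and the ring opens. No pair of atoms is newly joined. C8-S9 rises to a double bond.

The geometries come from B3LYP-D3(BJ)/def2-SVP and stay the same at both levels; each reaction energy is taken between the separate, relaxed molecules of the two sides; the comparison is of electronic energies in the gas phase.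

At M06-2X/def2-TZVP this step's reaction energy is 9.9 kcal/mol; at ωB97M-V/def2-TZVP it is 13.1 kcal/mol; that is a shift of +3.2 kcal/mol.

For this class (31 counted steps), the same change of level shifts the reaction energy by +3.5 kcal/mol in the median, by +2.2 kcal/mol to +4.1 kcal/mol in eight of ten; among those counted, this step lies inside that span.

Given a further step of the class, add 3.5 kcal/mol to the value at M06-2X/def2-TZVP, and the result estimates that step's reaction energy at ωB97M-V/def2-TZVP, give or take 1.3 kcal/mol (how far that span reaches from its median); the margin tells how well the one level can stand in for the other in this class, not how accurate either is.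

This step by the rule: 9.9 kcal/mol plus 3.5 kcal/mol comes to 13.4 kcal/mol; the calculation at ωB97M-V/def2-TZVP has 13.1 kcal/mol; the two values lie 0.3 kcal/mol apart, inside the margin.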